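`CCCC[C:1]#[CH:3].C[BH:7]C`

Which groups sit at the reacting atoms? A butyl chain sits on C1 of the alkyne `CCCC[C:1]#[CH:3]`, and C3, the other end of its triple bond, carries one hydrogen. Two methyl groups sit on B7 of the borane `C[BH:7]C`, next to H7. The product side holds one molecule, `CCCC[C:1](=[CH2:3])[B:7](C)C`.

The step drawn here, read from left to right, is a hydroboration of an alkyne by a free monomeric borane, boron and hydrogen adding to one side over four centres.

Which alkyne carbon takes which atom of the borane? C1-B7 forms, which places boron on the carbon with the butyl chain and leaves the terminal carbon free of boron. C3-H7 forms, and the terminal carbon becomes a methylene end holding H7 and its original hydrogen.

Which bond is gone? B7-H7 breaks, and its two atoms end on neighbouring carbons.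

What becomes of the link between those carbons? C1-C3, drawn triple on the reactant side, is drawn double on the product side.

The geometries, the harmonic frequencies and the energies all come from one level, B3LYP-D3(BJ)/def2-SVP in the gas phase; each reaction energy is the difference between the separate, relaxed molecules of the two sides: what the product side has, less what the reactant side has; in this class two molecules become one.

A correction of +4.4 kcal/mol leads from this step's reaction energy of -50.7 kcal/mol in electronic energy to -46.3 kcal/mol with zero-point energy.

Joining two molecules into one turns part of their free motion into vibrations; each vibration holds zero-point energy even at absolute zero, and the product side carries more of that energy.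

Whatever the class, over 22,029 computed steps in which two molecules become one, the largest with 28 non-hydrogen atoms, around a median of +4.5 kcal/mol, four in five of the corrections lie from +3.4 kcal/mol to +5.6 kcal/mol; where no class is known, add 4.5 kcal/mol to the electronic reaction energy and keep a margin of 1.1 kcal/mol. That count is mostly of cycloadditions, though, and a whole class of any kind can lie outside its margin.

In this class by itself 104 steps are counted: a median correction of +4.4 kcal/mol, with four in five from +3.8 kcal/mol to +4.6 kcal/mol; the step told here stands inside that range.

To estimate the reaction energy with zero-point energy of a further step of this class, add 4.4 kcal/mol to its electronic reaction energy and allow 0.6 kcal/mol (how far that range reaches from its median); both margins are on the correction between the two kinds of energy, neither on the level's own error.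

On this step the coarser rule gives -46.2 kcal/mol against -46.3 kcal/mol computed: 0.1 kcal/mol apart, inside the coarser rule's margin of 1.1 kcal/mol.

With the class's median, -50.7 kcal/mol plus 4.4 kcal/mol, the estimate for this step, -46.3 kcal/mol, meets the computed value to the tenth; here the class's rule comes nearer.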